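A: The forecaster could see the structures, the bonds that change, the level and the medium; it could see no number from the calculation. The step in front of it is `C=C/[CH:1]=[CH:7]\[CH:5]=[C:8](\OC)[CH2:3]CC>>C=C[CH2:1]/[CH:7]=[CH:5]\[C:8](OC)=[CH:3]\CC`.

B: How would you name that step?

A: The step drawn here, read from left to right, is a [1,5]-sigmatropic hydrogen shift.

B: Read the drawing for me, atom by atom.

A: C3 carries H3 and the ethyl group and is joined to C8, which bears the methoxy group. C8 is double-bonded to C5, C5 is joined to C7, and C7 is double-bonded to C1, which carries the vinyl group. H3 leaves C3 and arrives on C1, so the H3-C3 bond breaks and the H3-C1 bond forms. On the product side C3-C8 and C5-C7 are drawn double, while C8-C5 and C7-C1 are drawn single.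

B: What did the forecaster make of that change in the chain?

A: The forecaster reasoned that the vinyl group would lose its conjugation with the diene in the product. It reasoned that the product would be somewhat less stable than the reactant.

B: And what did it expect from the substituents?

A: The forecaster argued that the methoxy group on C8 and the ethyl group on C3 should lower the barrier a little. It thought the cyclic array of the shift would work the other way. The forecaster guessed a figure for the barrier from those considerations.

B: What did it expect around the moving hydrogen?

A: The forecaster expected both partial bonds to H3 to be close in length, with H3-C1 a shade shorter than H3-C3. It expected an essentially central transition state.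

B: Now the saddle point itself. What kind of structure is it?

A: The optimised structure has a single imaginary frequency of 1482i cm-1. On the departing side, the path opens with an H3-C3 distance of 1.10 Å at the reactant end of the path. The transition state has an H3-C3 distance of 1.46 Å at the transition state. The forecast of 1.45 Å for H3-C3 was 0.01 Å too short, which counts as a hit.

B: And the receiving side?

A: The path closes with an H3-C1 distance of 1.10 Å at the product end of the path. The transition state carries an H3-C1 distance of 1.46 Å at the transition state. The forecast of 1.42 Å for H3-C1 was 0.04 Å too short, which counts as a hit.

B: Side by side?

A: H3-C1 at the transition state, 1.46 Å, and H3-C3, 1.46 Å, are about the same.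

B: What can be said of the bonding there?

A: The bond orders are of Wiberg's kind, in the IAO basis and the charges are IAO charges, at B3LYP-D3(BJ)/def2-SVP. The migrating hydrogen is held by H3-C1 with a bond order of 0.44 at the transition state and H3-C3 with a bond order of 0.44. In the carbon chain the calculation has C3-C8 with a bond order of 1.34 and C5-C7 with a bond order of 1.56. Beside them stand C8-C5 with a bond order of 1.30 and C7-C1 with a bond order of 1.27. H3-C1 has made 47% of its change in bond order, and H3-C3 has made 53% of its change in bond order. On average the two forming and breaking bonds stand at 50% of their change in bond order.

B: Where on the path does the saddle point stand, then?

A: The blind forecast that the transition state would be central holds: the transition state is central. Along the path H3-C3 and H3-C1 change together, with a synchronicity of 0.95 at the transition state. Along the path the bonds change in one stage.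

B: That leaves the energy. How is it counted?

A: Barriers are counted from the reactant at its lowest located minimum; unless something else is named they are given in electronic energy, in the gas phase, at B3LYP-D3(BJ)/def2-TZVP//B3LYP-D3(BJ)/def2-SVP. For the overall step the computed figure is a reaction energy of 11.8 kcal/mol in electronic energy between the separate, relaxed molecules of the two sides at B3LYP-D3(BJ)/def2-TZVP//B3LYP-D3(BJ)/def2-SVP in the gas phase.

B: And the climb to the saddle point?

A: The shift of H3 comes with a barrier in electronic energy above the reactant at its lowest located minimum at B3LYP-D3(BJ)/def2-TZVP//B3LYP-D3(BJ)/def2-SVP in the gas phase that comes to 44.7 kcal/mol. The blind forecast of 31.0 kcal/mol for the barrier in electronic energy above the reactant at its lowest located minimum at B3LYP-D3(BJ)/def2-TZVP//B3LYP-D3(BJ)/def2-SVP in the gas phase was 13.7 kcal/mol too low.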